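The bonds to be made and broken stand between named atoms in `CC(=O)c1cc[c:7]([S@@+:4]([CH2-:5])[CH2:6][CH3:2])cc1>>CC(=O)c1cc[c:7]([S:4][CH3:5])cc1.[CH2:6]=[CH2:2]`: H2-C5 forms, while H2-C2 and C6-S4 break. The step drawn here, read from left to right, is an alpha',beta elimination of a free sulfonium ylide over five centres, the ylide carbon taking the beta hydrogen, giving an alkene and a sulfide. The reactant, `[CH2-:5][S@@+:4]([CH2:6][CH3:2])[c:7]1ccc(C(C)=O)cc1`, is a neutral molecule with two formal charges on neighbouring atoms: plus on the sulfur S4 and minus on the methylene carbon C5. S4 is a stereocentre, drawn with a defined configuration. Its ethyl group is attached through C6, and C2 is the methyl end of that group, the carbon that bears H2. In the reactant, C2 and C5 are linked by the chain of C6 and S4. The ring is attached to sulfur through C7, and para to C7 stands an acetyl group. The product side holds two molecules. One is the aryl methyl sulfide `[CH3:5][S:4][c:7]1ccc(C(C)=O)cc1`, in which S4 and C5 carry no formal charge and C5, now bearing the former H2, is a methyl carbon. Its sulfur has two carbon substituents, so the configuration drawn at S4 has no counterpart on this side. The other molecule is ethene, `[CH2:6]=[CH2:2]`, built from C6 and C2. With H2 gone from C2 and S4 gone from C6, C2-C6 rises to a double bond. The two reaction energies told here are taken between the separate, relaxed molecules of the two sides, as the product side's energy less the reactant side's; in this class one molecule becomes two; everything here is at B3LYP-D3(BJ)/def2-SVP in the gas phase, the geometries and harmonic frequencies too; each species counts as an ideal gas at 1 atm, 298.15 K; what is called the entropy term is minus the temperature times the change of entropy: plus where entropy is lost, minus where it is gained. In electronic energy the reaction energy is -31.0 kcal/mol, in free energy -43.1 kcal/mol: this step's correction comes to -12.1 kcal/mol. One molecule ends as two, so vibration has turned into free motion: the entropy term alone comes to -11.0 kcal/mol; the remaining -1.1 kcal/mol of the correction comes from zero-point energy and thermal enthalpy. Across all classes, over 8,900 computed steps in which one molecule becomes two (none larger than 27 non-hydrogen atoms), the correction has a median of -15.2 kcal/mol, and four in five lie between -17.1 kcal/mol and -13.4 kcal/mol; a step of an unknown class can go by the rule by the count of molecules: take 15.2 kcal/mol off its electronic reaction energy, with a margin of 1.9 kcal/mol. The margin is too narrow for some kinds of splitting, though, which take off about 18 kcal/mol. Taken by itself, this class has 62 counted steps with a median correction of -13.0 kcal/mol, and -13.9 kcal/mol to -12.0 kcal/mol holds four in five; this step lies inside that range. On a further step of the class the estimate of the reaction energy in free energy is its electronic reaction energy less 13.0 kcal/mol, with a margin of 1.0 kcal/mol (how far that range reaches from its median: at least four in five of the counted steps stay within that margin); neither margin says how accurate a reaction energy is at this level: each measures the spread of the correction. The rule by the count of molecules, worked on this step, gives -46.2 kcal/mol where the calculation has -43.1 kcal/mol: 3.1 kcal/mol apart, outside that rule's margin of 1.9 kcal/mol. By the class's rule the estimate is -31.0 kcal/mol less 13.0 kcal/mol, or -44.0 kcal/mol: a gap of 0.9 kcal/mol to the computed -43.1 kcal/mol, inside that rule's margin of 1.0 kcal/mol; the nearer estimate is the class's.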